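As drawn, the cyano member `CO[C:1](=[CH2:5])[O:6][CH2:4]/[CH:3]=[CH:7]/C#N` carries two oxygens on C1, one of them O6, and a cyano group on C7. The trimethylsilyl member `CO[C:1](=[CH2:5])[O:6][CH2:4]/[CH:3]=[CH:7]/[Si](C)(C)C` has the same skeleton, with a trimethylsilyl group on C7 in place of the cyano group. The reaction is drawn for the cyano member as `CO[C:1](=[CH2:5])[O:6][CH2:4]/[CH:3]=[CH:7]/C#N>>CO[C:1]([CH2:5][C@H:7](C#N)[CH:3]=[CH2:4])=[O:6]`. C5-C7 forms and O6-C4 breaks in the same step. The varied group therefore sits directly on an atom that receives a new bond.

The forecaster reasoned that the two oxygens would make the end at C5 strongly nucleophilic. It expected partial negative charge to develop at C7 as C5 approached. The forecaster argued that the cyano group would stabilize that charge through conjugation and would encourage the approach of C5, which probably mistakes the polarity, since a cyano group on C7 makes C3, not C7, the electrophilic end of that alkene. It thought that the trimethylsilyl group would do far less for the charge and would raise the cost of bringing C5 close to C7. The forecaster concluded that the cyano member would have the lower barrier, and that a real electronic acceleration would set the size of the gap.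

Unless something else is named, barriers are counted from the reactant at its lowest located minimum and given in electronic energy, in the gas phase, at ωB97M-V/def2-TZVP//B3LYP-D3(BJ)/def2-SVP. The blind forecast that the cyano member would have the lower barrier does not hold: the barrier in electronic energy above the reactant at its lowest located minimum at ωB97M-V/def2-TZVP//B3LYP-D3(BJ)/def2-SVP in the gas phase for the cyano member, 27.0 kcal/mol, is higher than that for the trimethylsilyl member, 24.6 kcal/mol. On the size of the gap, the blind forecast of 4.0 kcal/mol for the gap by which the cyano member would lie below the other, both barriers taken in electronic energy above the reactant at its lowest located minimum at ωB97M-V/def2-TZVP//B3LYP-D3(BJ)/def2-SVP in the gas phase, came out 6.4 kcal/mol too large. Between the two members, the barrier in electronic energy above the reactant at its lowest located minimum at ωB97M-V/def2-TZVP//B3LYP-D3(BJ)/def2-SVP in the gas phase of the trimethylsilyl member lies 2.4 kcal/mol below that of the cyano member.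

Turning to the transition states, by bond order is meant the Wiberg bond order in the IAO basis, by charge the IAO charge, at B3LYP-D3(BJ)/def2-SVP. The varied group stands on C7. The bonds to ask about next are C5-C7 and O6-C4. The two members are about the same in the share of its change in bond order that C5-C7 has made, the share of its change in bond order that O6-C4 has made, the charge on O6 and the charge on C4, all at the transition state. Within each member the two bonds can also be set against each other: at the transition state of the cyano member, O6-C4 is further along than C5-C7, and at the transition state of the trimethylsilyl member, O6-C4 is further along than C5-C7. On the position along the path, the transition state is early in both members.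

At the atom that carries the group, the charge on C7 at the transition state of the trimethylsilyl member, -0.35 e, is more negative than that at the transition state of the cyano member, -0.13 e. The other end of the new bond has a charge in each member as well: the cyano member shows C5 with a charge of -0.34 e at the transition state of the cyano member, and the trimethylsilyl member shows C5 with a charge of -0.36 e at the transition state of the trimethylsilyl member.

The step ends in the product, and the reaction energy in electronic energy between the reactant and the product, each at its lowest located minimum at ωB97M-V/def2-TZVP//B3LYP-D3(BJ)/def2-SVP in the gas phase for the cyano member, -33.2 kcal/mol, is higher than that for the trimethylsilyl member, -34.5 kcal/mol. Finally, the barrier in electronic energy above the reactant at its lowest located minimum at B3LYP-D3(BJ)/def2-SVP in the gas phase for the cyano member, 21.7 kcal/mol, is higher than that for the trimethylsilyl member, 19.4 kcal/mol.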